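How high is the barrier for this copper complex to take up the aryl bromide? Turn to the drawing, an aryl bromide meeting a bipyridine copper methoxide complex: `[H]/N=c1/sc(-c2ccc([N+](=O)[O-])cc2)nn1-c1c(Cl)cc(Cl)c[c:3]1[Br:2].[Cu:1]<-1([O:4]C)<-[n]2ccccc2-c2cccc[n]21>>[Cu:1]<-1([c:3]2c(-n3nc(-c4ccc([N+](=O)[O-])cc4)s/c3=N/[H])c(cc(c2)Cl)Cl)(<-[n]2c(-c3cccc[n]13)cccc2)([Br:2])[O:4]C`.

The drawing shows an oxidative addition of an aryl halide to a neutral copper complex. By the drawing, Cu1-C3 and Cu1-Br2 form while C3-Br2 breaks. Br2 sits on C3 of an aryl ring that also carries chlorines, and the ring carbon beside C3 holds a heterocycle with an imine on it and a nitrophenyl group at its far end. OrbMol v2 (a neural network potential) gave both geometries and energies. The ligands of Cu1 at the start include bipyridine and methoxide. Cu1-O4 is the link to the oxygen, and the chelate holds Cu1 through its ring nitrogens. At the start the two molecules lie together as a single complex. At the start the aryl halide lies beside the complex and is not bound to Cu1, so the barrier holds its whole approach.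

The forecaster saw the structures, the type of step, the method and a remark on the start, but no number. The forecaster judged Cu1 an electron-rich centre, fed by the bipyridine and the strongly donating methoxide, yet it reasoned that copper gave up its electrons reluctantly, and it expected a substantial barrier for a concerted insertion across C3-Br2. It judged that the chlorines and the electron-poor heterocycle helped by making C3 more electrophilic, while the heterocycle beside C3 hindered the approach and had to twist out of the ring plane. It also reasoned that contacts of the imine hydrogen with the methoxide oxygen or the arene stabilised the start and were partly lost at the saddle point, which raised the barrier. For the end, the forecaster expected a crowded copper centre whose new bonds to carbon and bromine did not fully repay the broken carbon-bromine bond, and hence an uphill step. From that uphill step it expected a late-ish saddle point, with the copper-carbon bond almost formed and the carbon-bromine bond well stretched.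

Now the calculation. OrbMol v2 imitates ωB97M-V/def2-TZVPD; a small network trained at that level on similar steps corrected the electronic energies. All three points were treated as singlets. Counting starts at the starting form, with gas-phase electronic energy. The path crosses a 24.8 kcal/mol barrier. Just one starting arrangement and conformer of the partners was followed. For the barrier the guess was 30.0 kcal/mol, 5.2 kcal/mol too high. The end lies 11.0 kcal/mol above the start. On end minus start the forecaster offered 13.0 kcal/mol, which is 2.0 kcal/mol too high.

Then the geometry around the metal. The angle C3-Cu1-Br2 passes from 59° in the transition structure to 90° in the product form. The angle O4-Cu1-C3 is 86° at the saddle and 84° in the product form. Cu1-O4 moves from 1.91 Å in the transition state to 1.83 Å in the product form. Cu1-Br2 passes from 2.37 Å at the saddle to 2.29 Å in the product form. At the transition state Cu1-C3 is 2.04 Å, in the product form 1.88 Å. For Cu1-C3 at the saddle point the guess was 1.98 Å, 0.06 Å too short. C3-Br2 comes to 2.19 Å at the saddle, against 1.88 Å in the reactant form and 2.97 Å in the product form. The forecast of 2.20 Å for C3-Br2 at the saddle proved 0.01 Å too long. At the end of this step one nitrogen of the chelating ligand is held only loosely by copper.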